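Question: the four-membered lactam `C=[C:7]1[C:9](=O)[NH:2][CH:4]1C` can split into an imine and a ketene fragment along two paths; which bonds change, what do the two transition states look like, and how do the barriers compare?

Start with the drawn structure. The ring holds four atoms: N2, C4, C7 and C9. N2 carries a hydrogen, C4 carries a methyl group and a hydrogen, C7 carries a methylene group outside the ring, and C9 carries the carbonyl oxygen. In both paths C4-C7 breaks and N2-C9 breaks. C4-N2 rises to a double bond, and C9-C7 rises to a double bond. The ring falls into two fragments, the imine built on N2 and C4 and the cumulated ketene `C=[C:7]=[C:9]=O` built on C7 and C9. The whole change on path 1 is `C=[C:7]1[C:9](=O)[NH:2][CH:4]1C>>[H]/[N:2]=[CH:4]/C.C=[C:7]=[C:9]=O`. The ketene fragment is identical on both paths. The fork lies in the imine alone: path 1 gives `[H]/[N:2]=[CH:4]/C`, path 2 gives `[H]/[N:2]=[CH:4]\C`, which are the two arrangements of the hydrogen on N2 and the methyl group on C4 about the new double bond.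

From the structures alone, the forecaster reasoned that any gap would have to come from the shape of the imine part at the saddle point. It thought that the new double bonds would already be developed there, so the groups on N2 and C4 should already feel the repulsion that they have in the product. The forecaster argued that the hydrogen and the methyl group on the same side would repel each other, and that the opposite arrangement would avoid this. The methylene group and the carbonyl group were expected to act alike on both paths. The forecaster expected that path 1 would have the lower barrier.

For the energies, the level is ωB97M-V/def2-TZVP//B3LYP-D3(BJ)/def2-SVP in the gas phase and the energies are given in electronic energy, unless something else is named; a barrier is counted from the minimum at the reactant end of the path. On the barriers: the blind forecast that path 1 would have the lower barrier does not hold: the barrier in electronic energy above the minimum at the reactant end of the path at ωB97M-V/def2-TZVP//B3LYP-D3(BJ)/def2-SVP in the gas phase on path 1, 75.5 kcal/mol, and that on path 2, 74.8 kcal/mol, are about the same. Side by side, the barrier in electronic energy above the minimum at the reactant end of the path at ωB97M-V/def2-TZVP//B3LYP-D3(BJ)/def2-SVP in the gas phase of path 2 and that of path 1 lie 0.7 kcal/mol apart, which counts as about the same. As the verdict, path 2 and path 1 lie too close to name a winner. On the product side, the reaction energy in electronic energy between the minima at the two ends of the path at ωB97M-V/def2-TZVP//B3LYP-D3(BJ)/def2-SVP in the gas phase on path 1, 50.7 kcal/mol, and that on path 2, 51.0 kcal/mol, are about the same.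

What sets the two saddle points apart? On each path the reacting atoms form a ring of four atoms there. The optimised structure of path 1 has 2.19 Å for C4-C7 and 1.96 Å for N2-C9 at the transition state of path 1. The saddle point of path 2 shows 2.42 Å for C4-C7 and 1.60 Å for N2-C9 at the transition state of path 2. For the carbon-carbon bond of the ring, C4-C7 at the transition state of path 1, 2.19 Å, is shorter than that bond at the transition state of path 2, 2.42 Å. For the bond from nitrogen to the carbonyl carbon, N2-C9 at the transition state of path 1, 1.96 Å, is longer than that bond at the transition state of path 2, 1.60 Å.

How far have the two breaking bonds come? Here bond orders are Wiberg bond orders in the IAO basis, at B3LYP-D3(BJ)/def2-SVP. In the calculation, N2-C9 and C4-C7 are about equally far along at the transition state of path 1, and the transition state of path 1 is late. On the other branch, at the transition state of path 2, N2-C9 is less advanced than C4-C7, and the transition state of path 2 is central. Averaged over the two bonds, the mean share of their change in bond order that the two breaking bonds have made at the transition state of path 1, 68%, is larger than that at the transition state of path 2, 57%. As a single figure for how evenly the bonds change, the synchronicity at the transition state of path 1, 0.98, is larger than that at the transition state of path 2, 0.70.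

The geometries have energies at their own level too. Path 1 has a 74.1 kcal/mol barrier in electronic energy above the minimum at the reactant end of the path at B3LYP-D3(BJ)/def2-SVP in the gas phase on path 1. Path 2 has a 71.2 kcal/mol barrier in electronic energy above the minimum at the reactant end of the path at B3LYP-D3(BJ)/def2-SVP in the gas phase on path 2.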